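In `Br/[CH:3]=[CH:9]/[CH:2]=[CH2:6].FC[CH:1]=[O:8]>>FC[C@H:1]1[C@H:3](Br)[CH:9]=[CH:2][CH2:6][O:8]1` I have to make two bonds, C3-C1 and C6-O8. C1-O8 drops to a single bond. C3-C9 and C2-C6 each drop to a single bond, and C9-C2 rises to a double bond. Reading the product, I count a ring of six atoms: C1, C3, C9, C2, C6 and O8, with the bromine on C3.

Now the one change. The diene `[CH2:6]=[CH:2]/[CH:9]=[CH:3]/Br` stays as it is. The aldehyde `[O:8]=[CH:1]CF` carries the fluoro group. In the dimethylcarbamoyl member the aldehyde is `CN(C)C(=O)C[CH:1]=[O:8]`, with the dimethylcarbamoyl group in that place. Both groups sit on the carbon next to C1. That carbon forms no new bond. C1 does: C3-C1 forms there.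

So I have three questions. What does the swap do to the barrier? Does C3-C1 answer to it, with C1 right beside the group? And C6-O8, whose O8 is bonded to C1?

I take the barrier now. What follows is electronic energy at ωB97M-V/def2-TZVP on geometries from B3LYP-D3(BJ)/def2-SVP in the gas phase, with each barrier counted from the separated molecules, wherever nothing else is named. In the calculation, going from the dimethylcarbamoyl member to the fluoro member raises the barrier in electronic energy above the separated molecules at ωB97M-V/def2-TZVP//B3LYP-D3(BJ)/def2-SVP in the gas phase by 2.0 kcal/mol, from 22.2 kcal/mol to 24.2 kcal/mol.

Next I look at each saddle point. Charges are IAO charges and bond orders are Wiberg bond orders in the IAO basis, at B3LYP-D3(BJ)/def2-SVP. The bond to ask about now is C3-C1. In the optimised structures, C3-C1 at the transition state of the fluoro member, 2.12 Å, is longer than that bond at the transition state of the dimethylcarbamoyl member, 2.08 Å. Then O8, the atom bonded to C1 in the aldehyde, and the charge it carries. The charge on O8 at the transition state of the fluoro member, -0.41 e, is more positive than that at the transition state of the dimethylcarbamoyl member, -0.45 e. Then C6-O8, and the charges on the carbons at the ends of the new bonds. The two members are about the same in the C6-O8 distance, the charge on C3, the charge on C6 and the charge on C1, all at the transition state.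

Where does each saddle point stand on its path? The transition state of the fluoro member is early, while the transition state of the dimethylcarbamoyl member is central.

Now the products. I compare the end of each step against its own reactants. In the computed energies, the reaction energy in electronic energy between the separate, relaxed molecules of the two sides at ωB97M-V/def2-TZVP//B3LYP-D3(BJ)/def2-SVP in the gas phase for the fluoro member, -30.7 kcal/mol, is lower than that for the dimethylcarbamoyl member, -28.9 kcal/mol.

I have a second pair of barriers to set beside the pair I began with. The calculation has it that the barrier in electronic energy above the separated molecules at B3LYP-D3(BJ)/def2-SVP in the gas phase for the dimethylcarbamoyl member, 15.6 kcal/mol, is lower than that for the fluoro member, 17.2 kcal/mol.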